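`C1C[C:1]([CH3:7])=[C:8]([C:5](C2CC2)=[O:3])C1>>C1C[C:1](=[CH2:7])/[C:8](=[C:5](/C2CC2)[OH:3])C1`

`c1cncc([C:5]([C:8]2=[C:1]([CH3:7])CCC2)=[O:3])c1>>c1cncc(/[C:5](=[C:8]2\CCC[C:1]2=[CH2:7])[OH:3])c1`

As drawn, from left to right, either reaction is a [1,5] sigmatropic shift of hydrogen from a methyl group, cis to the carbonyl group, to the oxygen of an enone or enal, giving a dienol.

The single change between the two structures is the group on C5: a cyclopropyl group in the cyclopropyl member, a 3-pyridyl group in the 3-pyridyl member. The rest of the drawing is shared, and the atom labels mean the same thing in each. Each reactant is built on a five-membered carbon ring. The ring double bond is C1-C8. C1 carries the methyl carbon C7, and H7 is one of its hydrogens. C8 carries the carbonyl carbon C5, which is double-bonded to O3. In the cyclopropyl member and the 3-pyridyl member alike, H7-C7 breaks and H7-O3 forms. C7-C1 rises to a double bond and C8-C5 rises to a double bond, while C1-C8 drops to a single bond and C5-O3 drops to a single bond. The changed group sits directly on C5, the atom that carries C8-C5 and C5-O3. C5 is also the neighbour of O3, the atom that receives H7. The products are dienols, each with a hydroxyl group on C5 and a methylene end on C1, and each keeps its own group on C5.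

The zero of both barriers is the reactant at its lowest located minimum; a gap is called only where it is larger than 1.0 kcal/mol; the numbers compared are electronic energies in the gas phase; each structure is the one optimised at B3LYP-D3(BJ)/def2-SVP, whatever the level of its energy.

For the cyclopropyl member the barrier at M06-2X/def2-TZVP is 31.9 kcal/mol, for the 3-pyridyl member it is 30.3 kcal/mol: the two lie 1.6 kcal/mol apart, and the 3-pyridyl member has the lower barrier.

At ωB97M-V/def2-TZVP the calculation gives 32.5 kcal/mol for the cyclopropyl member and 31.1 kcal/mol for the 3-pyridyl member: the 3-pyridyl member has the lower barrier, by 1.4 kcal/mol.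

The change from M06-2X/def2-TZVP to ωB97M-V/def2-TZVP moves the cyclopropyl member's barrier by +0.6 kcal/mol and the 3-pyridyl member's by +0.8 kcal/mol; the 3-pyridyl member's barrier less the cyclopropyl member's makes a gap of -1.6 kcal/mol before the change and of -1.4 kcal/mol after, a move of 0.2 kcal/mol.

With 199 pairs of 138 reactions of this class counted, barriers move by 0.6 kcal/mol in the median, gaps by 0.2 kcal/mol, each taken without its sign; in eight of ten pairs the gap moves by 0.3 kcal/mol at most; 63 of the pairs have a gap that is called at M06-2X/def2-TZVP: at ωB97M-V/def2-TZVP the order is kept in 56 of these, turned round in none and too close to call in 7; the class's count takes in this pair too.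

With a further pair of the class in view, the gap at ωB97M-V/def2-TZVP is usually found within 0.3 kcal/mol of the gap at M06-2X/def2-TZVP; a single barrier is another matter: its median move, 0.6 kcal/mol, is at least twice the gap's, 0.2 kcal/mol; these numbers leave aside how near either level comes to the truth.

With 0.2 kcal/mol, the move of this pair's gap lies within the allowance of 0.3 kcal/mol; the pair's order holds: the 3-pyridyl member has the lower barrier at M06-2X/def2-TZVP and at ωB97M-V/def2-TZVP.

How often such an estimate holds was counted on some computed cases of the class; for further cases it may hold less often.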